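Start with what the forecaster could see, and what it could not. It saw the structures, the bonds that change, the level of theory and the medium, and it knew what it was being asked. It saw nothing from the calculation: no energy, no length, no charge. You get the same view now: `C[SiH:9](C)[CH2:5][C:1](c1cccc(C=O)c1)=[O:8]>>C[SiH:9](C)[O:8][C:1](c1cccc(C=O)c1)=[CH2:5]`.

As drawn, from left to right, this step is a 1,3-shift of a silyl group from carbon to oxygen.

Read the left side slowly. Si9 carries two methyl groups and one hydrogen, and it is bonded to the methylene carbon C5. C5 is bonded to the carbonyl carbon C1, and C1 bears the double-bonded oxygen O8 and a benzene ring. That ring has a formyl group at a meta position, and the formyl group is drawn alike on both sides. What must happen? Si9-C5 breaks and Si9-O8 forms. C1-O8 drops to a single bond, and C5-C1 rises to a double bond. Now look at the right side: `[CH2:5]=[C:1]([O:8][SiH:9](C)C)c1cccc(C=O)c1`. O8 stands between C1 and Si9, and C5 has become a methylene end free of silicon.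

How would you reason from here, with nothing but these drawings? The forecaster pictured silicon bonded to both C5 and O8 at the saddle point. It reasoned that the silicon-carbon bond must stretch before the oxygen can bind well. It thought that the hydrogen on silicon should make that atom more willing to expand its coordination. The forecaster argued that this hydrogen should lower the barrier somewhat. From all this the forecaster guessed a definite figure for the barrier.

What about the two bonds at the saddle point? The forecaster expected the silicon-carbon bond to be clearly stretched there. It expected the silicon-oxygen bond to be partly formed and still longer than in the product. And where on the path should the saddle point lie? The forecaster reasoned that trading a silicon-carbon bond for a much stronger silicon-oxygen bond would release energy. It concluded that the transition state should be balanced and central.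

Try it yourself before you read on: write down a barrier, two lengths and one word for the position of the saddle point. Now open the calculation, and take the questions one by one.

For the energies that come, note that unless something else is named, an energy here is an electronic energy at ωB97M-V/def2-TZVP on geometries from B3LYP-D3(BJ)/def2-SVP in the gas phase, and a barrier is counted from the reactant at its lowest located minimum. The step as a whole comes out with a -8.6 kcal/mol reaction energy in electronic energy between the separate, relaxed molecules of the two sides at ωB97M-V/def2-TZVP//B3LYP-D3(BJ)/def2-SVP in the gas phase. As for the shape of the energy profile, the path has a single stage. How high is the climb? The calculation puts the step at a barrier in electronic energy above the reactant at its lowest located minimum at ωB97M-V/def2-TZVP//B3LYP-D3(BJ)/def2-SVP in the gas phase that comes to 29.7 kcal/mol. The blind forecast of 28.0 kcal/mol for the barrier in electronic energy above the reactant at its lowest located minimum at ωB97M-V/def2-TZVP//B3LYP-D3(BJ)/def2-SVP in the gas phase lies 1.7 kcal/mol under the calculated value and counts as a hit.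

Turn to the geometry. On the carbon side you have Si9-C5 at 1.91 Å at the reactant end of the path and then Si9-C5 at 2.26 Å at the transition state. The forecast of 2.25 Å for Si9-C5 is 0.01 Å shorter than the calculated value and counts as a hit. On the oxygen side, read from the other end: the silyl group ends at Si9-O8 at 1.70 Å at the product end of the path, and the saddle point has Si9-O8 at 1.97 Å at the transition state. The forecast of 2.00 Å for Si9-O8 is 0.03 Å longer than the calculated value and counts as a hit.

How far have the electrons moved by then? On the scale used from here on, charges are IAO charges and bond orders are Wiberg bond orders in the IAO basis, at B3LYP-D3(BJ)/def2-SVP. Look at the two bonds around C1: the saddle point carries C5-C1 with a bond order of 1.33 at the transition state and C1-O8 with a bond order of 1.36. Where does the charge go? At the oxygen you find O8 with a charge of -0.41 e at the reactant end of the path and then O8 with a charge of -0.50 e at the transition state. The silicon centre has Si9 with a charge of 0.97 e at the reactant end of the path and then Si9 with a charge of 1.05 e at the transition state. The methylene carbon goes from C5 with a charge of -0.58 e at the reactant end of the path to C5 with a charge of -0.53 e at the transition state.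

Last come the two bonds that carry the shift. The saddle point holds Si9-C5 with a bond order of 0.40 and Si9-O8 with a bond order of 0.42. Si9-O8 has made 55% of its change in bond order, and Si9-C5 has made 55% of its change in bond order. At the transition state, Si9-O8 and Si9-C5 are about equally far along. The blind forecast that the transition state would be central holds: the saddle point is central.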